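Which bonds have to be made and broken in `CC[C@H:1]([CH2:4]C(F)F)[N+:8](C)(C)[O-:3]>>CC/[CH:1]=[CH:4]\C(F)F.C[N:8](C)[OH:3]`?

The step drawn here, read from left to right, is a Cope elimination.

H4-O3 has to form, and H4-C4 and C1-N8 have to break. Start with the left side, which holds one molecule, a tertiary amine oxide. N8 carries two methyl groups, the oxygen O3 and the carbon C1. As drawn, N8 has a formal positive charge and O3 a formal negative charge. C1 is a stereocentre, and besides N8 it bears one hydrogen, an ethyl group and C4. C4 is a methylene carbon: H4 is one of its two hydrogens, and its remaining substituent is a difluoromethyl group. In this one step, H4 passes from C4 to O3, and C1-N8 breaks, which parts the carbon chain from the nitrogen fragment. The right side holds two neutral molecules. One is dimethylhydroxylamine, where O3 now bears the former H4 and N8 keeps its bond to O3. The other is an alkene: C4-C1 rises to a double bond, C1 and C4 each bear one hydrogen, and the ethyl group on C1 and the difluoromethyl group on C4 are drawn cis.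

Measured from the reactant at its lowest located minimum, the two barriers share one level, B3LYP-D3(BJ)/def2-SVP, which also gave geometries and harmonic frequencies; the gas counts as ideal, 1 atm, 298.15 K; in this class one molecule passes through the saddle point. Three terms lead from the electronic barrier to the free energy of activation: zero-point energy, thermal enthalpy, and minus the temperature times the entropy, each as a change. This step shows 14.5 kcal/mol as electronic barrier and 10.2 kcal/mol in free energy, hence a correction of -4.3 kcal/mol. Taken alone the entropy term amounts to -0.2 kcal/mol; with one molecule, translation is kept and rotation nearly so, and what changes is vibration. With 86 of the class's steps counted the median correction is -4.5 kcal/mol; four in five range from -5.5 kcal/mol to -3.5 kcal/mol; the step told here lies inside that range. With only the electronic barrier of a further step in hand: take off 4.5 kcal/mol, keep 1.0 kcal/mol as margin; at least four of five counted steps lay inside. Here: 10.0 kcal/mol with the median correction, 10.2 kcal/mol by the calculation: 0.2 kcal/mol apart, inside the margin. With the geometries unchanged, a better level, ωB97M-V/def2-TZVP, gives this step an electronic barrier of 22.1 kcal/mol.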